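In `C[C:7](C)(C=[C:8]=[O:3])[CH:2]=O>>C[C:7]1(C)C=[C:8]1[O:3][CH:2]=O`, C7-C8 and C2-O3 have to be made and C7-C2 has to be broken. A carbon-carbon bond forms, a carbon-oxygen bond forms, a carbon-carbon bond breaks and a carbon-oxygen double bond becomes a single bond: this step and the other members of its class, steps that start from one molecule, taken from two public data sets and computed anew, share this pattern of bonds. The sorting looks at the changing bonds and at which of them share an atom, at nothing beyond in the molecule; the members hold up to 10 non-hydrogen atoms. The reactant is an open-chain ketene that also carries an aldehyde. C7 is a quaternary carbon bearing two methyl groups, the formyl carbon C2 and an unlabelled carbon that holds one hydrogen and is doubly bonded to C8. C8 has no hydrogen and holds a second double bond, to O3, which is bonded to nothing else. C2 bears one hydrogen and a doubly bonded oxygen without a label. Along the chain, C7 and C8 share the unlabelled carbon as a neighbour, while C2 and O3 stand at opposite ends of the path through C7 and C8. The calculation has the reacting atoms forming a ring of four atoms at the saddle point. In the product, C7-C8 forms a three-membered ring of C7, C8 and the unlabelled carbon, a cyclopropene whose double bond joins C8 to that carbon. C8-O3 drops to a single bond and C2-O3 forms, so that O3 links the ring at C8 to the formyl carbon C2, now part of a formate ester group. C7-C2 breaks, leaving C7 with its two methyl groups and two ring bonds. The geometries come from B3LYP-D3(BJ)/def2-SVP; the barriers, electronic energies in the gas phase, count from the minimum at the reactant end of the path. This step's barrier is 78.3 kcal/mol at B3LYP-D3(BJ)/def2-SVP and 78.5 kcal/mol at ωB97M-V/def2-TZVP: it moves by +0.2 kcal/mol. The 119 steps of its class computed alike show -0.3 kcal/mol in the median for that change, eight of ten between -3.0 kcal/mol and +3.2 kcal/mol: this step lies inside that span. From B3LYP-D3(BJ)/def2-SVP to ωB97M-V/def2-TZVP the class hardly moves in the median, by -0.3 kcal/mol; a next step of this class computed alike is best given the allowance: 3.5 kcal/mol around its barrier at B3LYP-D3(BJ)/def2-SVP with the median added, which held for eight of ten or more of the counted steps. If nothing is added, this step's barrier at B3LYP-D3(BJ)/def2-SVP is 0.2 kcal/mol off the one at ωB97M-V/def2-TZVP; the sum with the median, 78.0 kcal/mol, is 0.5 kcal/mol off, within the allowance; on this step the median added makes the miss larger, not smaller. The 119 steps counted include this step.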